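The phenyl member: `[CH2:4]=[O+:9][O-:5].C[C:6](c1ccccc1)=[CH2:3]>>C[C:6]1(c2ccccc2)[CH2:4][O:9][O:5][CH2:3]1`

The methoxymethyl member: `[CH2:4]=[O+:9][O-:5].COC[C:6](C)=[CH2:3]>>COC[C:6]1(C)[CH2:4][O:9][O:5][CH2:3]1`

The two reactions shown share their class: either one, taken from left to right as drawn, is a 1,3-dipolar cycloaddition of a carbonyl oxide to an alkene.

The single change: the group on C6 is phenyl in the phenyl member and methoxymethyl in the methoxymethyl member. The left-hand side of each holds two molecules. One is the carbonyl oxide, with C4 doubly bonded to O9, a positive formal charge on O9 and a negative one on O5. The other is the alkene, with C6 doubly bonded to C3. The right-hand side of each holds one molecule, a five-membered ring running C6, C4, O9, O5, C3 and back to C6, with no formal charges left. The bond changes are the same in both members. Two bonds form, C4-C6 and O5-C3, and neither exists on the left. No connection between two atoms is gone outright: C4-O9 drops to a single bond, and C6-C3 drops to a single bond. Note for later: C6 is one of the atoms whose bonds change, so the varied group sits directly on such an atom on each side. On the left C6 is an alkene carbon; on the right it is a ring carbon bonded to C4 and C3.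

The same structures, optimised at B3LYP-D3(BJ)/def2-SVP, are used for both kinds of energy, and the harmonic frequencies come from that level; reaction energies are ranked with their signs, the more negative being the lower, and not ranked at 1.0 kcal/mol or less apart; a reaction energy is, for both members, the difference between the separate, relaxed molecules of the two sides, left-hand side subtracted from right-hand side; only the kind of energy changes; level and medium stay B3LYP-D3(BJ)/def2-SVP and the gas phase; the conditions behind a free energy are an ideal gas at 1 atm for each molecule, and 298.15 K; two molecules end as one in both reactions: translation and rotation are given up for vibration, a loss of entropy that the free energy counts and the electronic energy does not.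

The phenyl member has a reaction energy of -63.3 kcal/mol in electronic energy, the methoxymethyl member one of -67.7 kcal/mol; the two differ by 4.4 kcal/mol, with the methoxymethyl member the lower.

In free energy the phenyl member shows a reaction energy of -44.6 kcal/mol, the methoxymethyl member one of -49.1 kcal/mol: a difference of 4.5 kcal/mol, and the methoxymethyl member lies lower.

The difference, the methoxymethyl member's reaction energy less the phenyl member's, is itself a reaction energy: that of a formal exchange, the methoxymethyl member's reaction run forwards and the phenyl member's run backwards.

Between electronic energy and free energy the shifts in reaction energy are +18.7 kcal/mol for the phenyl member, +18.6 kcal/mol for the methoxymethyl member; the difference between the two changes by 0.1 kcal/mol, from -4.4 kcal/mol to -4.5 kcal/mol.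

The count for this class covers 196 pairs built from 175 reactions: 0.4 kcal/mol is the median size of a difference's change, 17.9 kcal/mol that of a reaction energy's shift; in eight pairs out of ten the change is 0.8 kcal/mol or less; 136 pairs can be ranked in electronic energy, and in free energy the ranking is unchanged in 121, reversed in none and lost, as too close, in 15; that count includes this pair.

Given a further pair from this class, the difference in electronic energy is kept as the estimate in free energy, with 0.8 kcal/mol either way covering eight cases out of ten; the ranking is kept in 121 of 136 ranked pairs; single reaction energies are shifted at least twice as much, 17.9 kcal/mol against 0.4 kcal/mol in the median; the counts compare one setting with the other and give no verdict on the harmonic treatment.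

Carried over unchanged, this pair's difference would be off by 0.1 kcal/mol, within the 0.8 kcal/mol allowed; the ranking is the same both times: the methoxymethyl member lies lower in electronic energy and in free energy.

How often such an estimate holds was counted on some computed cases of the class; for further cases it may hold less often.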